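`C[N:1]1[C:7](=[O:3])[C:2](=O)[C:5](Cl)=[C:9]1c1c(F)c(F)c(F)c(F)c1F>>C/[N:1]=[C:9](\c1c(F)c(F)c(F)c(F)c1F)[C:5](Cl)=[C:2]=O.[C-:7]#[O+:3]`

`C[N:1]1[C:7](=[O:3])[C:2](=[O:6])[C:5](Cl)=[C:9]1Oc1ccccc1>>C/[N:1]=[C:9](\Oc1ccccc1)[C:5](Cl)=[C:2]=[O:6].[C-:7]#[O+:3]`

One class holds both reactions shown: taken from left to right as drawn, either one is a loss of carbon monoxide from a pyrrole-2,3-dione to an imidoylketene.

Same in the pentafluorophenyl member and the phenoxy member: the left-hand side is one molecule, a five-membered ring running N1, C7, C2, C5, C9 and back to N1. N1 carries a methyl group, C7 and C2 each carry a doubly bonded oxygen (O3 on C7), C5 carries chlorine, and C5 and C9 share the ring's carbon-carbon double bond. The right-hand side of each is two molecules: an open-chain imidoylketene and carbon monoxide, which is C7 and O3 on their own.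

Bonds gone, in both: N1-C7 and C7-C2 break, so the ring is open. New on the right: N1-C9 rises to a double bond, giving the imine end of the chain, and C2-C5 rises to a double bond, so C5, C2 and the oxygen on C2 make up the ketene end. C5-C9 drops to a single bond. C7-O3, double on the left, is drawn as the triple bond of carbon monoxide, with a formal negative charge on C7 and a formal positive one on O3.

The one changed group is the group on C9: a pentafluorophenyl ring bonded through a ring carbon in the pentafluorophenyl member, a phenoxy group bonded through its oxygen in the phenoxy member. C9 is an atom whose bonds change, so the group sits directly on one, on both sides: on a ring carbon on the left, on the imine carbon on the right.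

A difference of 1.0 kcal/mol or less is too close to call; above that, the lower reaction energy is the more negative or less positive one; both reaction energies are defined alike: the difference between the separate, relaxed molecules of the two sides, with the left-hand side subtracted; neither the kind of energy nor the level changes: each number is an electronic reaction energy at B3LYP-D3(BJ)/def2-SVP; the structures of reactants and products were optimised once, in the gas phase, and both media use them. The reaction energies in the gas phase are 43.8 kcal/mol (the pentafluorophenyl member) and 42.0 kcal/mol (the phenoxy member); the phenoxy member's reaction energy is the lower of the two, by 1.8 kcal/mol. The pentafluorophenyl member has a reaction energy of 46.1 kcal/mol in a conductor-like polarizable continuum model of toluene, the phenoxy member one of 44.9 kcal/mol: a difference of 1.2 kcal/mol, and the phenoxy member lies lower. The phenoxy member's reaction energy less the pentafluorophenyl member's equals the energy of an exchange on paper, in which the phenoxy member's reaction runs forwards and the pentafluorophenyl member's backwards. Putting the conductor-like model of toluene in place of the gas phase shifts the pentafluorophenyl member's reaction energy by +2.3 kcal/mol and the phenoxy member's by +2.9 kcal/mol: the difference goes from -1.8 kcal/mol to -1.2 kcal/mol, a change of 0.6 kcal/mol. Within the class (202 counted pairs from 139 reactions), a reaction energy shifts by 2.3 kcal/mol in the median, a difference by 0.4 kcal/mol (sizes only); eight in ten differences change by 0.8 kcal/mol at most; for the 150 pairs that can be ranked in the gas phase, the ranking in the conductor-like model of toluene is the same in 139, reversed in none and too close to call in 11; that count includes this pair. For one more pair from the class, take the difference as it stands in the gas phase and use that value in the conductor-like model of toluene: eight pairs out of ten stay within 0.8 kcal/mol; the ranking is kept in 139 of 150 ranked pairs; the 0.4 kcal/mol of a difference compares with 2.3 kcal/mol for a reaction energy on its own: at least double; the accuracy of the continuum model is not what these counts test. Carried over unchanged, this pair's difference would be off by 0.6 kcal/mol, within the 0.8 kcal/mol allowed; the phenoxy member stays the lower member, in the gas phase and in the conductor-like model of toluene.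

How often such an estimate holds was counted on some computed cases of the class; for further cases it may hold less often.

B3LYP-D3(BJ)/def2-SVP puts the gas-phase reaction energies too high: on the same geometries ωB97M-V/def2-TZVP gives +33.5 kcal/mol for the pentafluorophenyl member and +32.5 kcal/mol for the phenoxy member.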